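The two starting molecules are the diene `F/[CH:4]=[CH:8]/[CH:3]=[CH2:7]` and the cyclic enone `O=C1CC[CH:2]=[C:6]1Br`. In the diene a fluorine atom stands on the terminal carbon C4, while the other terminus, C7, is an unsubstituted methylene end; C8 and C3 are the inner carbons. In the enone, a ring of five atoms, the reacting double bond is C2-C6. C6 carries the bromine atom and is joined directly to the carbonyl carbon, whereas C2 carries a hydrogen and is joined to a ring methylene group.

The fork has two levels. In the two ortho paths C7-C2 forms and C4-C6 forms, so that the carbon with the fluorine ends up next to the carbon with the bromine, as in `O=C1CC[C@H:2]2[CH2:7][CH:3]=[CH:8][C@H:4](F)[C@@:6]12Br`. In the two meta paths C7-C6 forms and C4-C2 forms, as in `O=C1CC[C@H:2]2[C@H:4](F)[CH:8]=[CH:3][CH2:7][C@@:6]12Br`. In every path C2-C6 drops to a single bond, C7-C3 drops to a single bond, C8-C4 drops to a single bond and C3-C8 rises to a double bond. Each regiochemistry then comes in an exo and an endo version, and in each of the four transition states the reacting atoms form a ring of six atoms.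

From the structures alone, the forecaster reasoned that fluorine on C4 feeds electron density into the diene and that C7 would therefore be the nucleophilic terminus. It reasoned that C2 should be the electrophilic end of the enone. The forecaster judged that the ortho paths would pair these two ends and that the meta pairing should be mismatched. The small size of fluorine was expected to leave this electronic choice intact. Within each regiochemistry, the forecaster argued that the endo arrangement would gain from overlap of the carbonyl group with the inner diene carbons, and that the exo arrangement should suffer from repulsion between bromine and the diene.

For what follows, energies are given in electronic energy at ωB97M-V/def2-TZVP//B3LYP-D3(BJ)/def2-SVP in the gas phase, unless something else is named, and a barrier is counted from the separated molecules. On the order of the four barriers, the blind forecast that the barriers would rise in the order the endo ortho path, the exo ortho path, the endo meta path and the exo meta path does not hold: in rising order of the barrier in electronic energy above the separated molecules at ωB97M-V/def2-TZVP//B3LYP-D3(BJ)/def2-SVP in the gas phase: the endo ortho path, 19.4 kcal/mol, and the endo meta path, 19.5 kcal/mol, about the same; the exo meta path, 21.6 kcal/mol, and the exo ortho path, 21.8 kcal/mol, about the same.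

The two endo paths deserve a direct look: the barrier in electronic energy above the separated molecules at ωB97M-V/def2-TZVP//B3LYP-D3(BJ)/def2-SVP in the gas phase of the endo ortho path and that of the endo meta path lie 0.1 kcal/mol apart, which counts as about the same. Between the two versions of the ortho regiochemistry, the barrier in electronic energy above the separated molecules at ωB97M-V/def2-TZVP//B3LYP-D3(BJ)/def2-SVP in the gas phase of the endo ortho path lies 2.4 kcal/mol below that of the exo ortho path. The whole set spans a range of 2.4 kcal/mol between the lowest and the highest value of the barrier in electronic energy above the separated molecules at ωB97M-V/def2-TZVP//B3LYP-D3(BJ)/def2-SVP in the gas phase in the series.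

What sets the transition states apart is best asked bond by bond, and here the charges are IAO charges and the bond orders are of Wiberg's kind, in the IAO basis, at B3LYP-D3(BJ)/def2-SVP. As to their place along the path, the transition state is early in all four paths. In the endo ortho case C7-C2 has made 50% of its change in bond order at the transition state of the endo ortho path, while C4-C6 has made 19% of its change in bond order. Its exo counterpart has the same two bonds to consider: C7-C2 has made 48% of its change in bond order at the transition state of the exo ortho path, and C4-C6 has made 22% of its change in bond order. For the endo meta regiochemistry the partners are exchanged: C4-C2 has made 45% of its change in bond order at the transition state of the endo meta path, and C7-C6 has made 25% of its change in bond order. In the exo meta structure, C4-C2 has made 42% of its change in bond order at the transition state of the exo meta path, and C7-C6 has made 28% of its change in bond order.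

The charges on the enone carbons can be set side by side across the two endo members. The endo ortho structure carries -0.09 e on C2 at the transition state of the endo ortho path and -0.16 e on C6. The endo meta structure carries -0.12 e on C2 at the transition state of the endo meta path and -0.14 e on C6.

The product side gives a separate ordering: in rising order of the reaction energy in electronic energy between the separate, relaxed molecules of the two sides at ωB97M-V/def2-TZVP//B3LYP-D3(BJ)/def2-SVP in the gas phase: the endo meta path, -45.2 kcal/mol, and the exo meta path, -44.9 kcal/mol, about the same; the endo ortho path, -43.0 kcal/mol, and the exo ortho path, -42.5 kcal/mol, about the same.

How far the barriers hang on the method can be seen at the level of the geometries. There the endo ortho path has a barrier of 11.7 kcal/mol in electronic energy above the separated molecules at B3LYP-D3(BJ)/def2-SVP in the gas phase on the endo ortho path. The endo meta path has a barrier of 12.6 kcal/mol in electronic energy above the separated molecules at B3LYP-D3(BJ)/def2-SVP in the gas phase on the endo meta path. On the question of a single leading path, the endo ortho path and the endo meta path lie too close to name a winner.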